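`C1CC([C:4]#[C:8][CH2:1][O:6][CH:2]=[CH2:7])C1`

The ring of six reacting atoms at the transition state of this step runs through C7, C2, O6, C1, C8 and C4, and the reaction as drawn is `C1CC([C:4]#[C:8][CH2:1][O:6][CH:2]=[CH2:7])C1>>C1CC([C:4]([CH2:7][CH:2]=[O:6])=[C:8]=[CH2:1])C1`. The reactant, `[CH2:7]=[CH:2][O:6][CH2:1][C:8]#[C:4]C1CCC1`, is an ether: O6 carries a vinyl group on one side, with C2 bonded to the oxygen and C7 as its methylene end, and a propargylic methylene, C1, on the other. C1 is bonded to C8, one end of the triple bond C8-C4. C4 bears a cyclobutyl group, a ring of four carbons, which is drawn unchanged in the product.

Read along the chain, C7 and C4 are its two ends, and in the reactant they are not bonded to each other. The bond that joins them is C7-C4, and it forms in this step. The middle bond of the chain, O6-C1, breaks. One bond forms and one breaks, and the other four bonds of the chain change their order. C2-O6 rises to a double bond, which turns the ether oxygen into the aldehyde oxygen of the product. C7-C2 drops to a single bond, so the vinyl group is gone and C7 becomes a methylene bridge between C4 and the aldehyde carbon C2. C1-C8 rises to a double bond, and the triple bond C8-C4 drops to a double bond.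

The product, `[CH2:1]=[C:8]=[C:4]([CH2:7][CH:2]=[O:6])C1CCC1`, is therefore an allene: C8 is its middle carbon, C1 its terminal methylene, and C4 its substituted end, which carries the cyclobutyl group and the new chain to the aldehyde. The six atoms hold one double bond and one triple bond in the reactant, and the carbon-oxygen double bond and the two double bonds of the allene in the product. No atom leaves and no hydrogen moves, so one molecule rearranges into an isomer.

How high is the barrier to this reorganisation? Energies are electronic, at B3LYP-D3(BJ)/def2-SVP; the barrier is counted from the minimum at the reactant end of the path; each number in a solvent rests on single points at the gas-phase geometries and is set against the gas phase; 0.5 kcal/mol or less counts as about the same. For this step, the calculation gives a barrier of 26.4 kcal/mol in the gas phase. Acetonitrile raises the barrier by 0.3 kcal/mol in the conductor-like model and raises it by 0.6 kcal/mol in SMD: the first counts as about the same as in the gas phase. Toluene raises the barrier by 0.2 kcal/mol in the conductor-like model and raises it by 0.3 kcal/mol in SMD: both count as about the same as in the gas phase. Between the two solvents in the conductor-like model the barrier differs by 0.1 kcal/mol, which counts as about the same. Charges are IAO charges. The labelled atoms are the chain C7, C2, O6, C1, C8 and C4 of the reactant as drawn, and the bonds that change at them are C7-C4, O6-C1, C2-O6, C1-C8, C7-C2 and C8-C4. The labelled atoms bear 0.16 e more charge, whatever its sign, at the transition state than at the reactant end of the path. Of every 100 steps computed alike whose labelled atoms bear over 0.10 e more charge, signs aside, at the transition state, acetonitrile in the conductor-like model lowers the barrier in 64, leaves it about the same in 20 and raises it in 16: this step is one of the 20 with about the same barrier; in SMD acetonitrile raises this step's barrier.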